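Student: When the azide `C=CCN=[N+]=[N-]` meets the alkene `C=C(C)C`, how do I follow the ring closure from start to finish, and where along the way is the top of the hill?

Tutor: Start with what the drawings show. In the labelled azide, `C=CC[N:6]=[N+:3]=[N-:5]`, three nitrogen atoms stand in a row. N6 carries the allyl group, N3 is the middle atom with the formal positive charge, and N5 is the free end with the formal negative charge. In the labelled alkene, `C[C:7](C)=[CH2:1]`, the double bond joins C7, which bears two methyl groups, to C1, a plain methylene end. The product `C=CC[N:6]1[N:3]=[N:5][CH2:1][C:7]1(C)C` contains a ring of five atoms made of N6, N3, N5, C1 and C7, with the allyl group still on N6 and both methyl groups still on C7.

Now list the changes. N6-C7 forms, and N5-C1 forms. C7-C1 drops to a single bond, and so does N6-N3. The allyl double bond stays as drawn on both sides of the arrow and takes no part. The reacting atoms form a ring of five at the transition state.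

That leaves the open questions. How long are the two new contacts at different places on the path, and what are their bond orders there? Where on the path does the transition state lie? How high is it?

Two conventions are needed for the walk. On the bonding side, by bond order is meant the Wiberg bond order in the IAO basis, by charge the IAO charge. On the energy side, the level is B3LYP-D3(BJ)/def2-SVP in the gas phase and the energies are given in electronic energy, unless something else is named; a barrier is counted from the complex of the two partners.

We walk from the reactant end. On the way up, look at the two pairs of atoms that are to be joined, the substituted nitrogen with the substituted carbon and the free nitrogen end with the methylene carbon: 25% into the stretch of the path in which the bonds change, the electronic energy at B3LYP-D3(BJ)/def2-SVP in the gas phase stands at 17.1 kcal/mol above the complex of the two partners; N6-C7 is 2.35 Å long (bond order 0.14), N5-C1 is 2.33 Å long (0.18).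

Where is the summit? According to the calculation, the transition state comes at 43% of the stretch of the path in which the bonds change. Judged by how far the bond changes have come, the transition state is early. Does the path show separate phases of bond change? Here along the path the bonds change in one stage.

How high is the summit? The path's own top corresponds to a barrier of 19.6 kcal/mol in electronic energy above the complex of the two partners at B3LYP-D3(BJ)/def2-SVP in the gas phase. A single-point energy on the same geometries yields a barrier of 25.0 kcal/mol in electronic energy above the complex of the two partners at ωB97M-V/def2-TZVP//B3LYP-D3(BJ)/def2-SVP in the gas phase.

Next, ask at which place each new bond reaches the midpoint of its change. For the bond at the dimethyl carbon, N6-C7 is half changed at 60% of the stretch of the path in which the bonds change. For the bond at the methylene end, N5-C1 is half changed at 51% of that stretch.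

Finally, go to the product side of the summit and look at the same two contacts once again, now inside a ring that is closing: 75% into the stretch of the path in which the bonds change, the electronic energy at B3LYP-D3(BJ)/def2-SVP in the gas phase stands at 6.9 kcal/mol above the complex of the two partners; N6-C7 is 1.91 Å long (bond order 0.63), N5-C1 is 1.73 Å long (0.81).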